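Bonds to make and break, read from `C1CC1[N+:3](=[CH2:8])[O-:1].CC[C:4]#[C:7]C(C)=O>>CC[C:4]1=[C:7](C(C)=O)[CH2:8][N:3](C2CC2)[O:1]1`: C8-C7 and O1-C4 are the two new ones. The step drawn here, read from left to right, is a 1,3-dipolar cycloaddition of a nitrone to an alkyne. On the left stand two molecules. One is the nitrone: a methylene carbon, C8, is double-bonded to N3, which bears a formal plus charge and a cyclopropyl group and is also bonded to O1, which bears a formal minus charge. The other is an open-chain alkyne with its triple bond between C4 and C7; C4 carries an ethyl group and C7 carries an acetyl group. On the right stands one molecule, with no formal charge on any atom and a five-membered ring that holds an oxygen and a nitrogen side by side. C8-N3 drops to a single bond. C7-C4, a triple bond in the alkyne, is a double bond in the product. No pair of bonded atoms in the drawing comes apart. The ethyl group ends up on the ring carbon bonded to O1, and the acetyl group on the ring carbon bonded to C8. One set of geometries, optimised at B3LYP-D3(BJ)/def2-SVP, serves both levels; the energies are electronic, in the gas phase; each reaction energy is taken between the separate, relaxed molecules of the two sides. For this step the calculation gives a reaction energy of -55.1 kcal/mol at M06-2X/def2-TZVP and of -58.5 kcal/mol at ωB97M-V/def2-TZVP; the shift is -3.4 kcal/mol. In this class, with 416 steps counted, the median shift is -2.8 kcal/mol and eight of ten fall between -3.7 kcal/mol and -1.9 kcal/mol; this step is among those counted and lies inside that span. As to a further step of the class, the class's rule gives that step's reaction energy at ωB97M-V/def2-TZVP as the one at M06-2X/def2-TZVP less 2.8 kcal/mol; 0.9 kcal/mol is the margin (how far that span reaches from its median); it is the shift's spread that the margin measures: how near either level comes to the true value is another matter. For this step the rule yields -55.1 kcal/mol less 2.8 kcal/mol, that is -57.9 kcal/mol; the calculation at ωB97M-V/def2-TZVP has -58.5 kcal/mol, 0.6 kcal/mol away, inside the margin.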